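How high is the barrier for this copper step, and what does the metal carry on the way up? Start from the drawing. `[Cu:4]<-1(<-[CH2:5]=[CH:3]1Cn1c2c(OCc3ccc(cc3)F)nc(cc2c(c1C)C)C(N)=O)([B:1]1OCCO1)<-[P:2](C)(C(C)(C)C)C(C)(C)C>>[Cu:4]([C@@H:3]([CH2:5][B:1]1OCCO1)Cn1c(C)c(c2cc(C(N)=O)nc(c12)OCc1ccc(cc1)F)C)<-[P:2](C)(C(C)(C)C)C(C)(C)C`. In kind, the step is an insertion of an alkene into a copper-boron bond that leaves copper on the inner carbon. Arrows mark ligand atoms that lend electrons to the metal, and arrows from neighbouring carbons stand together for one side-on hold. The neural network potential OrbMol v2 provided both geometries and energies; OrbMol v2 was fitted to ωB97M-V/def2-TZVPD, and a small network taught at that level on similar steps corrected energies and geometries alike. Now read the metal. The ligands on Cu4 at the start include di-tert-butylmethylphosphine and a boryl group. B1 belongs to a ring with oxygens on both sides of it and an ethylene bridge behind them. The alkene C3-C5 also sits on Cu4. C5 is its terminal methylene, and C3 carries a methylene tied to the ring nitrogen of a pyrrole fused to a pyridine. That ring system bears methyl groups, a para-fluorobenzyloxy group and a primary amide, all away from the moving part. Next, the atoms that move. In the drawing C5-B1 forms, and Cu4-B1 and Cu4-C5 break. In the end drawing, C3 is a stereocentre carrying Cu4.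

The drawing leaves some questions for me to settle. What about the other orientation of the alkene? The direction of addition was fixed by the drawing and not found by the calculation, and the direction that puts Cu4 on C5 is not part of this account. Do the amide or the ether take part? No other reactive group of the molecule was tried. Which spin state applies? All three points were computed with paired spins, as a singlet. How long is C5-B1 at the top? No length is given for C5-B1 in the transition structure, where the method is less certain.

Now the shape, starting with the copper contacts. Cu4-B1 passes from 2.04 Å at the outset to 2.08 Å at the top. At the top Cu4-C5 is 2.01 Å; it is 2.08 Å at the outset and 2.90 Å at the finish. Cu4-C3 measures 2.01 Å at the top, against 2.15 Å at the outset and 1.97 Å at the finish. Next come the alkene carbons and the phosphine contact. C3-C5 moves from 1.37 Å through 1.49 Å at the top to 1.55 Å. Cu4-P2 passes from 2.30 Å at the outset to 2.19 Å at the top and to 2.23 Å at the finish. Last, the new bond. At the finish C5-B1 is 1.55 Å.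

Then the energies. Barriers are counted from the starting minimum, as gas-phase electronic energy. The path goes over a saddle point 11.0 kcal/mol above the start. A single starting conformer underlies the barrier. Counted from the start, the final form is 20.9 kcal/mol lower. That leaves 31.9 kcal/mol for the reverse step.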